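Which bonds have to be made and broken in `CC[S@:7](=O)[O:8][CH2:1][C:2]#[C:9]c1ccc(C)cc1>>CC[S:7](=O)(=[O:8])[C:9](c1ccc(C)cc1)=[C:2]=[CH2:1]`? C9-S7 forms and C1-O8 breaks. The step drawn here, read from left to right, is a [2,3] rearrangement of a propargyl sulfinate to an allenyl sulfone. Take the left side: what do you see? S7 carries an ethyl group, a doubly bonded oxygen and a singly bonded O8. From O8 the chain runs to the methylene carbon C1, then to C2, and C2 is joined by a triple bond to C9. C9 bears a phenyl ring with a methyl group opposite its point of attachment. And the right side? There S7 holds four groups: the ethyl group, the unlabelled oxygen, O8 and C9. Where does the new bond sit? It joins S7 to the ring-bearing carbon C9, at the other end of the three-carbon chain from C1. What becomes of O8? It now ends at S7: O8-S7 rises to a double bond. What becomes of the carbon chain? C2-C1 rises to a double bond, and C9-C2, triple on the left, is a double bond on the right. C2 stands between two double bonds, with C1 as a methylene end and C9 holding S7 and the ring. Look at S7 once again: the left side is drawn with a defined configuration there, and on the right S7 bears two doubly bonded oxygens and carries no such mark. At the transition state the reacting atoms S7, O8, C1, C2 and C9 form a ring of five atoms. The two levels differ in how the energy is computed, not in the structures: the geometries are those of B3LYP-D3(BJ)/def2-SVP; each reaction energy is taken between the reactant and the product, each at its lowest located minimum; electronic energies in the gas phase are used throughout. This step's reaction energy reads 1.0 kcal/mol at B3LYP-D3(BJ)/def2-SVP and -12.3 kcal/mol at B3LYP-D3(BJ)/def2-TZVP, a shift of -13.3 kcal/mol; the reaction energy's sign turns between the two levels. For this class (85 counted steps), the shift has its median at -14.3 kcal/mol; -15.3 kcal/mol to -13.0 kcal/mol holds eight of ten; this step is not among those counted; it lies inside that span. For a further step in this class, take 14.3 kcal/mol off its reaction energy at B3LYP-D3(BJ)/def2-SVP to estimate the one at B3LYP-D3(BJ)/def2-TZVP, with a margin of 1.3 kcal/mol (how far that span reaches from its median); what the margin covers is the shift's spread among the counted steps, not the error of either level. Worked on this step, 1.0 kcal/mol less 14.3 kcal/mol makes -13.3 kcal/mol; at B3LYP-D3(BJ)/def2-TZVP the calculation gives -12.3 kcal/mol; the difference, 1.0 kcal/mol, is inside the margin; the rule aside, 13.3 kcal/mol separates the value at B3LYP-D3(BJ)/def2-SVP from the value at B3LYP-D3(BJ)/def2-TZVP.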